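Read off the drawing of `C/[N:5]=[CH:6]\[C:1](=[O:7])[NH:4]C>>C[N:5]([CH:6]=[C:1]=[O:7])[NH:4]C`, the reactant has a methyl group on the imine nitrogen N5 and a hydrogen on the imine carbon C6, and C6 is bonded directly to the amide carbonyl carbon C1, which is double-bonded to O7 and whose nitrogen N4 bears a hydrogen and a methyl group. In this step, as in every member of its class, a nitrogen-nitrogen bond forms, a carbon-nitrogen bond breaks, a carbon-carbon single bond becomes a double bond and a carbon-nitrogen double bond becomes a single bond; the members are steps that start from one molecule, all from a public data set and recomputed here. For the class it counts which bonds change and which of them share an atom, nothing else in the molecule; no member has more than 9 non-hydrogen atoms. The reactant is an open chain, with a methyl group at each end. N4 and N5 are linked through C1 and C6 in the reactant. N4 bonds to N5 in the step and the N4-C1 bond breaks, so the methylamino group passes from the carbonyl carbon to the imine nitrogen. C6-N5 drops to a single bond and C1-C6 rises to a double bond. At the saddle point, N4, C1, C6 and N5 form a ring of four atoms, and O7 lies outside it. The product is a ketene whose carbon C6 is bonded to a hydrazine nitrogen: N5 now bears N4, C6 and its methyl group, and C1 bears double bonds to C6 and O7 alone. Barriers from the minimum at the reactant end of the path, in electronic energy, in the gas phase, on geometries optimised at B3LYP-D3(BJ)/def2-SVP. 80.4 kcal/mol at B3LYP-D3(BJ)/def2-SVP, 82.7 kcal/mol at ωB97M-V/def2-TZVP: this step's barrier moves by +2.3 kcal/mol between the two. The 67 steps of its class computed alike show +2.0 kcal/mol in the median for that change, eight of ten between -0.9 kcal/mol and +4.8 kcal/mol: this step lies inside that span. The class moves by +2.0 kcal/mol in the median, by less than its allowance; on a single step the median may help or not; the barrier at ωB97M-V/def2-TZVP of a next step computed alike is estimated by its barrier at B3LYP-D3(BJ)/def2-SVP with the class's median added, give or take 2.9 kcal/mol: of the steps counted, eight of ten or more bear that out. With nothing added this step's barrier at B3LYP-D3(BJ)/def2-SVP lies 2.3 kcal/mol from the one at ωB97M-V/def2-TZVP; the class's median brings it to 82.4 kcal/mol, which is 0.3 kcal/mol off: within the allowance. The 67 steps counted include this step.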